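Notes to self on the fragmentation `C/C=[N:9]\[NH:3][CH2:7][CH:8]=O>>[NH:3]=[CH2:7].C/C=[N:9]/[CH:8]=O`. What the forecaster could see: the drawn structures of both sides, which bonds change, and the level and medium that the numbers would come from. What it could not see: any length, any bond order, any energy of the calculation.

What anyone can read off the drawings. The reactant is `C/C=[N:9]\[NH:3][CH2:7][CH:8]=O`, a single chain. N9 is the imine nitrogen and is bonded to N3. N3 bears a hydrogen and is bonded to the methylene carbon C7. C7 is bonded to the formyl carbon C8. The products are `[NH:3]=[CH2:7]` and `C/C=[N:9]/[CH:8]=O`. Between the two drawings, C8-N9 forms. C7-C8 breaks. N3-N9 breaks. C7-N3 rises to a double bond. The four reacting atoms N9, N3, C7 and C8 make a ring of four at the saddle point, and the formyl group sits on C7 in the reactant and on N9 in the product.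

Now the forecaster's reasoning, shortened. The forecaster pictured the lone pair of N9 reaching for C8 in a four-centre arrangement. It reasoned that the nitrogen-nitrogen single bond is weak, and that repulsion between the lone pairs on N3 and N9 should help it go. It thought that C8 should attract N9 as an electrophilic carbon. It argued that a four-centre geometry should be costly, and that the carbon-carbon bond would have to break with hardly any assistance. The forecaster concluded that the barrier should be high for a rearrangement but not out of reach. For the geometry, the forecaster expected a partly made bond between C8 and N9. It expected N3 and N9 to be stretched beyond a single bond but not yet severed. It reasoned that making and breaking should go hand in hand, and that the two new strong bonds should pay back roughly what the two broken ones cost. The forecaster inferred that the transition state should be central.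

Provenance of the numbers, before any of them.

The saddle point and the energies are the RGD1 data set's: electronic energies at B3LYP-D3/TZVP in the gas phase, each side as the set optimised it, each molecule on its own. The set assigned the saddle point to this reaction with a trained classifier and reports no path followed from it at a DFT level. Bond orders (Wiberg, IAO basis) and IAO charges are ours, at B3LYP-D3(BJ)/def2-SVP on the set's geometries.

Geometry of the four-membered ring. The calculation gives 1.61 Å for C8-N9 and 1.91 Å for C7-C8 and 1.79 Å for N3-N9 at the transition state. For the same three bonds it gives a bond order of 0.76 for C8-N9, a bond order of 0.49 for C7-C8 and a bond order of 0.59 for N3-N9. The fourth side of the ring shows a bond order of 1.27 for C7-N3.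

How far each bond has come is the next question. For the forming bond: C8-N9 has made 61% of its change in bond order. For the two breaking bonds: C7-C8 has made 49% of its change in bond order, and N3-N9 has made 48% of its change in bond order. Setting those two breaking bonds side by side: at the transition state, C7-C8 and N3-N9 are about equally far along. Over all three: on average the three forming and breaking bonds stand at 53% of their change in bond order at the transition state. The calculation also gives a synchronicity of 0.92 at the transition state.

Charges around the ring, worth keeping for later. The calculation puts a charge of 0.28 e on C8 at the transition state and a charge of -0.24 e on C7. On the two nitrogens it puts a charge of -0.29 e on N3 and a charge of -0.14 e on N9.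

Now the energies. The calculation gives a barrier above the reactant that comes to 62.9 kcal/mol. Between the two sides it gives a reaction energy that comes to -1.0 kcal/mol. For the back reaction it gives a 63.9 kcal/mol reverse barrier above the separate products.

Verdicts, item by item. On the forming bond's length: the blind forecast of 1.95 Å for C8-N9 at the transition state was 0.34 Å too long. On the nitrogen-nitrogen distance: the forecast of 1.85 Å for N3-N9 was 0.06 Å too long, which counts as a hit. On where the saddle point stands between the two sides: the blind forecast that the transition state would be central holds: the transition state is central. On the height of the barrier: the blind forecast of 42.0 kcal/mol for the barrier was 20.9 kcal/mol too low.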